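`O=[N+]([O-])c1ccc([CH2:6]/[CH:2]=[CH:5]\[CH:1]=[CH2:9])cc1`

Two bonds to hydrogen carry this step: H6-C6 breaks and H6-C9 forms. In the reactant `O=[N+]([O-])c1ccc([CH2:6]/[CH:2]=[CH:5]\[CH:1]=[CH2:9])cc1` the atom H6 stands on C6, the carbon that is joined to the nitrophenyl ring. From C6 the chain runs through C2, C5 and C1 to the methylene end C9.

What becomes of the carbon chain between the two ends? C6-C2 rises to a double bond, and so does C5-C1. C2-C5 drops to a single bond, and so does C1-C9. The product `O=[N+]([O-])c1ccc(/[CH:6]=[CH:2]\[CH:5]=[CH:1]/[CH3:9])cc1` therefore has a methyl group at C9, and its diene now begins at C6, next to the ring.

Where do the geometries come from? The saddle point and the minima on both sides of it were optimised at B3LYP-D3(BJ)/def2-SVP in the gas phase. The other levels are single points on these structures.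

What do the energies refer to? The convention comes before any value: unless something else is named, an energy here is an electronic energy at B3LYP-D3(BJ)/def2-SVP in the gas phase, and a barrier is counted from the reactant at its lowest located minimum.

How high is the barrier at the geometry's own level, and what do the other two levels give for the same saddle point? According to the calculation, the barrier in electronic energy above the reactant at its lowest located minimum in the gas phase, always with the saddle point and the minima on both sides as optimised at B3LYP-D3(BJ)/def2-SVP, comes to 32.9 kcal/mol at B3LYP-D3(BJ)/def2-SVP, 35.8 kcal/mol at B3LYP/def2-SVP and 37.0 kcal/mol at M06-2X/def2-TZVP.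

What does the product side look like in energy? At the geometry's own level the step has a reaction energy in electronic energy between the separate, relaxed molecules of the two sides at B3LYP-D3(BJ)/def2-SVP in the gas phase that comes to -4.8 kcal/mol. The same functional taken alone, in the same basis set, gives a reaction energy in electronic energy between the separate, relaxed molecules of the two sides at B3LYP/def2-SVP//B3LYP-D3(BJ)/def2-SVP in the gas phase that comes to -4.9 kcal/mol. The third level yields a reaction energy in electronic energy between the separate, relaxed molecules of the two sides at M06-2X/def2-TZVP//B3LYP-D3(BJ)/def2-SVP in the gas phase that comes to -3.1 kcal/mol.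

What is the part of the dispersion term in the barrier? Here at B3LYP-D3(BJ)/def2-SVP, in electronic energy, the D3(BJ) dispersion term lowers the barrier, counted from the reactant at its lowest located minimum, by 2.8 kcal/mol.

And how does the third level stand against the level of the geometry? For this saddle point, set against B3LYP-D3(BJ)/def2-SVP, M06-2X/def2-TZVP//B3LYP-D3(BJ)/def2-SVP raises the barrier, counted from the reactant at its lowest located minimum, by 4.1 kcal/mol, both in electronic energy in the gas phase.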